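Notes to self, one step to keep in my head: `C[C:6](C)(/[CH:9]=[CH:4]/[N+](=O)[O-])[O:1][C:2](C(F)(F)F)=[NH:5]>>C[C:6](C)=[CH:9][C@H:4]([N+](=O)[O-])[NH:5][C:2](C(F)(F)F)=[O:1]`.

On sight of these structures the forecaster thought that C6 with its two methyl groups should hold O1 weakly and should bear positive charge well.

The step drawn here, read from left to right, is a [3,3]-sigmatropic rearrangement of an allylic imidate to an amide (the Overman type).

What the drawing gives: in the reactant O1 links C2 to C6, N5 is double-bonded to C2, and C2 carries the trifluoromethyl group. C6 carries two methyl groups and joins C9, and C9 is double-bonded to C4, which bears the nitro group. In the product N5-C4 forms and O1-C6 breaks. C2-O1 rises to a double bond and N5-C2 drops to a single bond. C6-C9 rises to a double bond and C9-C4 drops to a single bond.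

The forecaster reasoned that the nitro group on C4 would resist positive charge at that end. It reasoned that N5 would bond late and long. The forecaster pictured a transition state with O1-C6 moderately stretched and N5-C4 still long. The nitro group should push the barrier up while the weak carbon-oxygen bond should keep it in check. The forecaster judged the transition state central overall since bond breaking should be partly advanced and bond making should lag.

How far does O1-C6 stretch in the calculation? It starts from an O1-C6 distance of 1.46 Å at the reactant end of the path. The optimised transition state has an O1-C6 distance of 2.06 Å at the transition state. The forecast of 2.20 Å for O1-C6 proved 0.14 Å too long, which counts as a hit.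

Next the forming bond. Its end point is an N5-C4 distance of 1.43 Å at the product end of the path. The computed transition state holds an N5-C4 distance of 2.20 Å at the transition state. The forecast of 2.45 Å for N5-C4 proved 0.25 Å too long.

At the transition state the reacting atoms form a ring of six atoms, in the chair form.

How far has each bond come at that point? The bond orders are of Wiberg's kind, in the IAO basis and the charges are IAO charges, at B3LYP-D3(BJ)/def2-SVP. The forming bond and the breaking bond stand at an N5-C4 bond order of 0.27 at the transition state and an O1-C6 bond order of 0.29. On the C2 side sit a C2-O1 bond order of 1.41 and an N5-C2 bond order of 1.53. On the C9 side sit a C6-C9 bond order of 1.32 and a C9-C4 bond order of 1.53. In terms of progress, N5-C4 has covered 26% of the way to its product bond order, and O1-C6 has covered 66% of the way to its product bond order. For the pair, the two forming and breaking bonds have made 46% of their change in bond order on average, with a synchronicity of 0.56 at the transition state. The blind forecast that the transition state would be central holds: the saddle point is central. O1-C6 is further along than N5-C4 at the transition state, and along the path O1-C6 changes before N5-C4. The path runs in one stage.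

Two atoms worth noting for charge: the scheme places -0.33 e on O1 at the reactant end of the path and -0.45 e on O1 at the transition state. For the nitrogen it places -0.47 e on N5 at the reactant end of the path and -0.45 e on N5 at the transition state.

How high is the climb over all this, and where does the step end up? The setting, unless another is named: free energy (low modes after Grimme, 1 atm), ωB97M-V/def2-TZVP//B3LYP-D3(BJ)/def2-SVP, the gas phase, with a barrier measured from the minimum at the reactant end of the path. The overall step comes to a reaction energy of -15.1 kcal/mol in free energy (low modes after Grimme, 1 atm) between the minima at the two ends of the path at ωB97M-V/def2-TZVP//B3LYP-D3(BJ)/def2-SVP in the gas phase.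

Then a look at other surroundings. The barrier, counted from the reactant at its lowest located minimum, falls by 2.0 kcal/mol on the way from the gas phase into the SMD (solvation model based on density) continuum model of acetonitrile, at B3LYP-D3(BJ)/def2-SVP, in electronic energy. With the other model of that kind, the barrier, counted from the reactant at its lowest located minimum, falls by 1.4 kcal/mol on the way from the gas phase into a conductor-like polarizable continuum model of acetonitrile, at B3LYP-D3(BJ)/def2-SVP, in electronic energy. For the second medium, the barrier, counted from the reactant at its lowest located minimum, moves by 0.9 kcal/mol on the way from the gas phase into the SMD (solvation model based on density) continuum model of toluene, at B3LYP-D3(BJ)/def2-SVP, in electronic energy: the two values count as about the same. And with its other model, the barrier, counted from the reactant at its lowest located minimum, moves by 0.7 kcal/mol on the way from the gas phase into a conductor-like polarizable continuum model of toluene, at B3LYP-D3(BJ)/def2-SVP, in electronic energy: the two values count as about the same.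

Now the barrier itself. With the saddle point and the minima on both sides kept as optimised at B3LYP-D3(BJ)/def2-SVP, the barrier in free energy (low modes after Grimme, 1 atm) above the minimum at the reactant end of the path in the gas phase comes to 27.5 kcal/mol at B3LYP-D3(BJ)/def2-SVP, 30.2 kcal/mol at B3LYP/6-31G(d), 27.5 kcal/mol at B3LYP-D3(BJ)/def2-TZVP, 36.5 kcal/mol at M06-2X/def2-TZVP and 34.5 kcal/mol at ωB97M-V/def2-TZVP. The blind forecast of 27.0 kcal/mol for the barrier in free energy (low modes after Grimme, 1 atm) above the minimum at the reactant end of the path at ωB97M-V/def2-TZVP//B3LYP-D3(BJ)/def2-SVP in the gas phase proved 7.5 kcal/mol too low.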